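`C[N-:2][N+:5]#[C:6]c1ccc(F)cc1.c1coc([C:8]#[CH:9])n1`

Start with the ring of five atoms in which the bonds change at the saddle point, N2, N5, C6, C8 and C9, and read them off the reaction `C[N-:2][N+:5]#[C:6]c1ccc(F)cc1.c1coc([C:8]#[CH:9])n1>>C[n:2]1[n:5][c:6](-c2ccc(F)cc2)[c:8](-c2ncco2)[cH:9]1`. As drawn, from left to right, this step is a 1,3-dipolar cycloaddition of a nitrile imine to an alkyne. What do you see on the left? N2 carries the methyl group and the formal negative charge, N5 carries the formal positive charge, and C6 carries the fluorophenyl ring. In the alkyne, C8 carries the five-membered ring with oxygen and nitrogen, and C9 is the end carbon with its hydrogen. Which bonds must form? Two bonds form, C6-C8 and N2-C9, so a new five-membered ring closes with the methyl group on N2.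

The saddle point and the minima on both sides were optimised at B3LYP-D3(BJ)/def2-SVP, and every other level in this case is a single point on those structures. So what is open? How high is the saddle point, and how far does that number differ from one level to the next?

The setting, unless another is named: electronic energy, B3LYP-D3(BJ)/def2-SVP, the gas phase, with a barrier measured from the separated molecules. How high is it, then? The calculation gives a barrier of 0.6 kcal/mol in electronic energy above the separated molecules at B3LYP-D3(BJ)/def2-SVP in the gas phase. You also have a second starting point, the complex of the two partners. From there, the saddle point carries a barrier of 10.2 kcal/mol in electronic energy above the complex of the two partners at B3LYP-D3(BJ)/def2-SVP in the gas phase. Counted from the complex of the two partners the barrier in electronic energy at B3LYP-D3(BJ)/def2-SVP in the gas phase is 9.6 kcal/mol higher than counted from the separated molecules. The depth of the complex is no sharp number here: in a double-zeta basis close partners borrow each other's basis functions, and that lowers both the complex and the transition state by a few kcal/mol against the separated molecules.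

And the other end of the step? The product is `Cn1cc(-c2ncco2)c(-c2ccc(F)cc2)n1`, and for the step the calculation finds a reaction energy of -116.9 kcal/mol in electronic energy between the separate, relaxed molecules of the two sides at B3LYP-D3(BJ)/def2-SVP in the gas phase.

Now keep those structures and take single points, one level after another. The first single point yields a barrier of 8.5 kcal/mol in electronic energy above the separated molecules at B3LYP/6-31G(d)//B3LYP-D3(BJ)/def2-SVP in the gas phase. For the whole step, you get a reaction energy of -108.0 kcal/mol in electronic energy between the separate, relaxed molecules of the two sides at B3LYP/6-31G(d)//B3LYP-D3(BJ)/def2-SVP in the gas phase. Set against B3LYP-D3(BJ)/def2-SVP, B3LYP/6-31G(d)//B3LYP-D3(BJ)/def2-SVP raises the barrier, counted from the separated molecules, by 7.9 kcal/mol; both barriers are in electronic energy in the gas phase.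

Which level is next? The second single point, on the same structures, yields a barrier of 5.4 kcal/mol in electronic energy above the separated molecules at M06-2X/def2-TZVP//B3LYP-D3(BJ)/def2-SVP in the gas phase. For the whole step, you now have a reaction energy of -113.6 kcal/mol in electronic energy between the separate, relaxed molecules of the two sides at M06-2X/def2-TZVP//B3LYP-D3(BJ)/def2-SVP in the gas phase. Set against B3LYP-D3(BJ)/def2-SVP, M06-2X/def2-TZVP//B3LYP-D3(BJ)/def2-SVP raises the barrier, counted from the separated molecules, by 4.8 kcal/mol; both barriers are in electronic energy in the gas phase.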